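Bonds to account for in `c1ccc(O[C:3]2=[CH:2][C@@H:9]3CC[C@H:4]2[C:1]3=[O:6])cc1>>[O+:6]#[C-:1].c1ccc(O[C:3]2=[CH:4]CC[CH:9]=[CH:2]2)cc1`: C9-C1 and C4-C1, both breaking. As drawn, from left to right, this step is a cheletropic loss of carbon monoxide from a cyclic ketone to a diene.

The reactant is a bicyclic ketone. C9 and C4 are its bridgeheads, each carrying one hydrogen, and three bridges join them: C1 alone, with its carbonyl oxygen O6; the alkene pair C2 and C3; and two methylene carbons. C3 holds a phenoxy group through its oxygen, and C2 holds a hydrogen. C4 is bonded directly to the phenoxy-bearing carbon, whereas C9 is bonded to C2, the carbon with the hydrogen, and the two breaking bonds on C1 end at bridgeheads with different neighbours. Once both are broken, C1 and O6 leave as carbon monoxide, with O6 formally positive and C1 formally negative; C1-O6 rises to a triple bond. The other product has a six-membered ring of C9, C2, C3, C4 and the two methylene carbons. In that ring C2-C3 drops to a single bond, C9-C2 rises to a double bond, and C3-C4 rises to a double bond. The phenoxy group stands on C3, an inner carbon of the diene, whose end carbons are C4 and C9. Both bridgeheads are drawn as stereocentres in the ketone; in the diene, C9 and C4 are alkene carbons with no configuration to specify.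

A barrier is counted from the reactant at its lowest located minimum; no structure was relaxed in a solvent model: each such model acts on the gas-phase geometries as they are; every barrier here is an electronic energy at B3LYP-D3(BJ)/def2-SVP. For this step the calculation gives a barrier of 35.0 kcal/mol in a conductor-like polarizable continuum model of acetonitrile and of 36.1 kcal/mol in the SMD (solvation model based on density) continuum model of acetonitrile; the shift with the change of model is +1.1 kcal/mol. Across the 453 steps counted in this class, the barrier shifts by a median of +1.3 kcal/mol, in eight of ten steps by +1.0 kcal/mol to +2.1 kcal/mol; this step is one of the counted; it lies within that span. As for a further step of this class, the class's rule gives that step's barrier in the SMD model of acetonitrile as the one in the conductor-like model of acetonitrile plus 1.3 kcal/mol; the margin that goes with the estimate is 0.8 kcal/mol, the span's greatest distance from the median; such a margin leaves each model's own error aside; at 0.8 kcal/mol the margin is over half of the median's 1.3 kcal/mol: the rule says which way the barrier shifts rather than how far. This step's barrier by the rule is 35.0 kcal/mol plus 1.3 kcal/mol, which is 36.3 kcal/mol; the barrier computed in the SMD model of acetonitrile is 36.1 kcal/mol; the two lie 0.2 kcal/mol apart, inside the margin; without the 1.3 kcal/mol of the rule the gap is 1.1 kcal/mol.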